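`O=[S@:6]1[CH2:1][CH:5]=[CH:8][C@@H:7](c2ccoc2)[O:2]1>>O=[S:6]=[O:2].c1cc(/[CH:7]=[CH:8]/[CH:5]=[CH2:1])co1`

`O=[N+]([O-])c1cccc([C@H:7]2[CH:8]=[CH:5][CH2:1][S@@:6](=O)[O:2]2)c1>>O=[N+]([O-])c1cccc(/[CH:7]=[CH:8]/[CH:5]=[CH2:1])c1.O=[S:6]=[O:2]`

Read from left to right, both reactions drawn here are of one class: each is a retro-hetero-Diels-Alder loss of sulfur dioxide from a sultine to a diene.

The single change between the two structures is the group on C7. In the 3-furyl member that group is a furan ring, bonded to C7 through a ring carbon with no bond to the ring oxygen; in the 3-nitrophenyl member it is a benzene ring with a nitro group meta to the bond to C7. The remainder is drawn alike in both molecules: a six-membered ring of C1, C5, C8, C7, O2 and S6, in which C1 is a methylene carbon, C5 and C8 are joined by a double bond, C7 carries one hydrogen besides the group, and S6 carries an oxygen outside the ring.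

In both reactions two bonds of the ring break, C1-S6 and C7-O2. C5-C8 drops to a single bond. C1-C5 rises to a double bond, C8-C7 rises to a double bond, and O2-S6 rises to a double bond. The varied group therefore stands directly on a reacting atom, C7 being one end of the breaking carbon-oxygen bond. The products of each reaction are sulfur dioxide, made up of S6, O2 and the oxygen outside the ring, and a diene whose four-carbon chain runs C1, C5, C8, C7 and carries the member's group at C7.

Both media use one set of geometries, optimised in the gas phase; no lower barrier is named where the two lie within 1.0 kcal/mol; either member's barrier starts from the reactant at its lowest located minimum; the numbers compared are electronic energies at B3LYP-D3(BJ)/def2-SVP.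

The barriers in the gas phase are 16.0 kcal/mol for the 3-furyl member and 17.2 kcal/mol for the 3-nitrophenyl member; between the two lies a gap of 1.2 kcal/mol, the 3-furyl member being the lower.

In a conductor-like polarizable continuum model of acetonitrile one finds a barrier of 13.7 kcal/mol for the 3-furyl member and of 16.5 kcal/mol for the 3-nitrophenyl member; the gap is 2.8 kcal/mol, and the lower barrier is the 3-furyl member's.

With the change of medium the 3-furyl member's barrier moves by -2.3 kcal/mol and the 3-nitrophenyl member's by -0.7 kcal/mol; with its sign, as the 3-nitrophenyl member's barrier less the 3-furyl member's, the gap reads +1.2 kcal/mol and then +2.8 kcal/mol: a move of 1.6 kcal/mol.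

Across 240 counted pairs of 221 reactions in this class, the same change of medium moves a barrier by 0.5 kcal/mol in the median and a pair's gap by 0.3 kcal/mol, sizes without sign; eight of ten gaps move by 0.7 kcal/mol or less; the order that is called in the gas phase, in 117 pairs, stands in the conductor-like model of acetonitrile in 109, is turned round in none and is too close to call in 8; the count takes in this pair too.

If a further pair of this class is in question, take the gap in the gas phase as the estimate of the gap in the conductor-like model of acetonitrile, usually to within 0.7 kcal/mol; a single barrier moves further, though by less than twice as much: 0.5 kcal/mol in the median against 0.3 kcal/mol; these numbers leave aside how near the continuum model comes to the truth.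

This pair's gap moves by 1.6 kcal/mol, beyond the allowance of 0.7 kcal/mol; the 3-furyl member has the lower barrier in the gas phase and in the conductor-like model of acetonitrile alike: the order holds.

How often such an estimate holds was counted on some computed cases of the class; for further cases it may hold less often.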